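Read the two ketenes as drawn. The ketene `C[CH:1]=[C:2]=O` carries a methyl group on C1, and the ketene `O=[C:2]=[CH:1]F` carries a fluorine in the same place. The partner in both reactions is the aldehyde `COC[CH:9]=[O:3]`, with a methoxymethyl group on C9 and the carbonyl oxygen O3. Two bonds form, C1-C9 and C2-O3. The product, `COC[C@@H:9]1[O:3][C:2](=O)[C@@H:1]1C` for the methyl member and `COC[C@@H:9]1[O:3][C:2](=O)[C@@H:1]1F` for the fluoro member, is drawn with a four-membered ring. The one change sits directly on C1, an atom that gains a bond, and C2 stands right beside it.

The forecaster reasoned that O3 would attack C2 as the electrophilic carbon. The forecaster expected a methyl group on C1 to make C2 a poorer electrophile. It reasoned that fluorine should pull electron density away through the bonds and make C2 a better electrophile. It reasoned that fluorine should also leave the closing C1-C9 bond more room as the smaller group. The forecaster concluded that the fluoro member should have the lower barrier. The forecaster reasoned that the gap should stay limited because the group would act from one bond away from C2.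

The level is ωB97M-V/def2-TZVP//B3LYP-D3(BJ)/def2-SVP in the gas phase and the energies are given in electronic energy, unless something else is named; a barrier is counted from the separated molecules. The blind forecast that the fluoro member would have the lower barrier holds: the barrier in electronic energy above the separated molecules at ωB97M-V/def2-TZVP//B3LYP-D3(BJ)/def2-SVP in the gas phase for the fluoro member, 11.6 kcal/mol, is lower than that for the methyl member, 22.8 kcal/mol. As for the size of the gap, the blind forecast of 3.0 kcal/mol for the gap by which the fluoro member would lie below the other, both barriers taken in electronic energy above the separated molecules at ωB97M-V/def2-TZVP//B3LYP-D3(BJ)/def2-SVP in the gas phase, came out 8.2 kcal/mol too small. In the calculation, the barrier in electronic energy above the separated molecules at ωB97M-V/def2-TZVP//B3LYP-D3(BJ)/def2-SVP in the gas phase of the methyl member lies 11.2 kcal/mol above that of the fluoro member.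

Now each member's transition state. The group stands on C1. The bond to look at next is C1-C9. In the optimised structures, C1-C9 at the transition state of the fluoro member, 2.33 Å, and that bond at the transition state of the methyl member, 2.34 Å, are about the same. By bond order is meant the Wiberg bond order in the IAO basis, at B3LYP-D3(BJ)/def2-SVP. On that same bond, the share of its change in bond order that C1-C9 has made at the transition state of the fluoro member, 25%, is smaller than that at the transition state of the methyl member, 31%.

Then comes C2-O3, the bond at the carbon beside the group. C2-O3 at the transition state of the methyl member, 1.78 Å, is shorter than that bond at the transition state of the fluoro member, 1.89 Å, and the share of its change in bond order that C2-O3 has made at the transition state of the methyl member, 41%, is larger than that at the transition state of the fluoro member, 32%. Placed on the path, the transition state is early in both members. At the end of the step, the reaction energy in electronic energy between the separate, relaxed molecules of the two sides at ωB97M-V/def2-TZVP//B3LYP-D3(BJ)/def2-SVP in the gas phase for the methyl member, -36.2 kcal/mol, is higher than that for the fluoro member, -46.0 kcal/mol.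

Does the C2-O3 distance at the transition state go along with the barrier here?

In this pair the lower barrier in electronic energy above the separated molecules at ωB97M-V/def2-TZVP//B3LYP-D3(BJ)/def2-SVP in the gas phase goes with the longer C2-O3 distance at the transition state.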